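I read the bonds off the reaction as drawn: `COC[N@@H+:9](C)[BH3-:6].O=[C:8]=[O:2]>>COC[N:9](C)[BH2:6].O=[CH:8][OH:2]`. H9-O2 forms. H6-C8 forms. H9-N9 breaks. B6-H6 breaks. That makes two bonds formed and two broken. C8-O2 drops to a single bond. H9 starts on nitrogen and ends on oxygen. H6 starts on boron and ends on carbon.

As drawn, from left to right, this step is a transfer of two hydrogens from an amine borane to carbon dioxide.

So I have one saddle point to place. How high does it stand? In which kind of energy? Counted from where? I settle the convention now: energies are given in electronic energy at ωB97M-V/def2-TZVP//B3LYP-D3(BJ)/def2-SVP in the gas phase and a barrier is counted from the separated molecules, unless something else is named.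

I begin with the bare electronic energy. The calculation places this saddle point at a 24.1 kcal/mol barrier at ωB97M-V/def2-TZVP//B3LYP-D3(BJ)/def2-SVP in the gas phase, in electronic energy, above the separated molecules.

Now I go through the kinds of energy, one at a time. With zero-point energy I write down a 22.3 kcal/mol barrier at ωB97M-V/def2-TZVP//B3LYP-D3(BJ)/def2-SVP in the gas phase, in electronic energy with zero-point energy, above the separated molecules.

Enthalpy is next, and I note a 21.7 kcal/mol barrier at ωB97M-V/def2-TZVP//B3LYP-D3(BJ)/def2-SVP in the gas phase, in enthalpy, above the separated molecules.

Then comes free energy, where I note a 32.2 kcal/mol barrier at ωB97M-V/def2-TZVP//B3LYP-D3(BJ)/def2-SVP in the gas phase, in free energy (harmonic, 1 atm), above the separated molecules.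

What about the soft vibrations? In the treatment after Grimme, each vibration's entropy lies between that of a harmonic oscillator and that of a free rotor, the softer the vibration the closer to the rotor, while zero-point energy and enthalpy stay harmonic. That treatment brings a 32.8 kcal/mol barrier at ωB97M-V/def2-TZVP//B3LYP-D3(BJ)/def2-SVP in the gas phase, in free energy (low modes after Grimme, 1 atm), above the separated molecules.

I switch the standard state next. The harmonic case gives a 30.3 kcal/mol barrier at ωB97M-V/def2-TZVP//B3LYP-D3(BJ)/def2-SVP in the gas phase, in free energy (harmonic, 1 M), above the separated molecules.

The Grimme case gives a 30.9 kcal/mol barrier at ωB97M-V/def2-TZVP//B3LYP-D3(BJ)/def2-SVP in the gas phase, in free energy (low modes after Grimme, 1 M), above the separated molecules.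

Now I move the starting point. The two partners can meet in a complex, and I count from that minimum. In electronic energy I get a 29.3 kcal/mol barrier at ωB97M-V/def2-TZVP//B3LYP-D3(BJ)/def2-SVP in the gas phase, in electronic energy, above the complex of the two partners.

In free energy I get a 28.7 kcal/mol barrier at ωB97M-V/def2-TZVP//B3LYP-D3(BJ)/def2-SVP in the gas phase, in free energy (harmonic, 1 atm), above the complex of the two partners.

How far apart do the two zeros lie? I take that on the smaller basis.

Counted from the complex of the two partners the barrier in electronic energy at B3LYP-D3(BJ)/def2-SVP in the gas phase is 7.3 kcal/mol higher than counted from the separated molecules. The depth of the complex is no sharp number here: in a double-zeta basis close partners borrow each other's basis functions, and that lowers both the complex and the transition state by a few kcal/mol against the separated molecules.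

Where does the step lead? I note a 5.2 kcal/mol reaction energy at B3LYP-D3(BJ)/def2-SVP in the gas phase, in electronic energy, between the minima at the two ends of the path.

I finish on a 6.2 kcal/mol reaction energy at ωB97M-V/def2-TZVP//B3LYP-D3(BJ)/def2-SVP in the gas phase, in electronic energy, between the minima at the two ends of the path.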